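On seeing the two structures, the forecaster thought of a double hydrogen transfer from the alkane to the carbon-nitrogen double bond. The reaction as drawn is `N[C:2](N)=[NH:9].C[CH:1](C)[CH3:7]>>C[C:1](C)=[CH2:7].N[CH:2](N)[NH2:9]`. The reactants are `CC(C)C` and `N=C(N)N`, and the products are `C=C(C)C` and `NC(N)N`.

What the drawing itself says: C1 carries H1 and two methyl groups, and its neighbour C7 carries H7. C2 carries two amino groups and is double-bonded to N9. H1-C1 breaks and N9-H1 forms. H7-C7 breaks and C2-H7 forms. C1-C7 rises to a double bond, and C2-N9 drops to a single bond. The reacting atoms C1, H1, N9, C2, H7 and C7 make a ring of six atoms at the transition state.

Now the forecaster's reasoning, kept short. The forecaster reasoned that taking two hydrogens off the alkane would cost a great deal. It thought that saturating the carbon-nitrogen double bond would pay back only part of that, because the partner would give up the delocalisation of its nitrogen lone pairs over C2. The forecaster judged that the two amino groups should make C2 a poor acceptor for H7. It reasoned that the bond from C1 to H1 should be the weakest carbon-hydrogen bond in the alkane, and that N9 should take up H1 readily. The forecaster concluded that breaking two carbon-hydrogen bonds at once in a neutral ring should demand a high barrier. The forecaster argued that an energy-costing step should have a transition state that looks like the product. It therefore expected H1-C1 to be well stretched, and it expected N9-H1 to be close to its final length.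

Next, what the calculation gives for the geometry. The saddle point shows 1.47 Å for C2-H7 and 1.17 Å for N9-H1 and 1.28 Å for H7-C7 and 1.53 Å for H1-C1 at the transition state. On the two breaking bonds: H1-C1 at the transition state, 1.53 Å, is longer than H7-C7, 1.28 Å.

A note to self on definitions before any bond order: the charges are IAO charges and the bond orders are of Wiberg's kind, in the IAO basis, at B3LYP-D3(BJ)/def2-SVP on the data set's geometries. On the H1 side of the ring: H1-C1 has made 69% of its change in bond order at the transition state, and N9-H1 has made 67% of its change in bond order. On the H7 side: H7-C7 has made 39% of its change in bond order, and C2-H7 has made 39% of its change in bond order. Comparing the two breaking bonds: at the transition state, H1-C1 is further along than H7-C7. Comparing the two forming bonds: at the transition state, C2-H7 is less advanced than N9-H1. For the ring as a whole, on average the four forming and breaking bonds stand at 54% of their change in bond order at the transition state. The calculation also gives a synchronicity of 0.82 at the transition state. The two bonds that change order show up as C1-C7 with a bond order of 1.29 at the transition state and C2-N9 with a bond order of 1.27. For the charges, the calculation gives H1 with a charge of 0.20 e and H7 with a charge of 0.09 e. The two acceptor atoms come out as N9 with a charge of -0.49 e and C2 with a charge of 0.26 e.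

Then the energies, with the convention written down once: energies are given in electronic energy at B3LYP-D3/TZVP in the gas phase, unless something else is named, and a barrier is counted from the separate reactants, each as the data set optimised it on its own. Bond orders and charges are ours, at B3LYP-D3(BJ)/def2-SVP on the geometries of the RGD1 data set; the energies are that set's own, at B3LYP-D3/TZVP; the set assigned the saddle point to this reaction with a trained classifier, and it reports no path followed from it at a DFT level. The calculation gives a barrier in electronic energy at B3LYP-D3/TZVP in the gas phase (above the separate reactants, each as the data set optimised it on its own) that comes to 63.7 kcal/mol. Between the two sides it gives a 21.3 kcal/mol reaction energy in electronic energy at B3LYP-D3/TZVP in the gas phase (between the molecules of the two sides, each as the data set optimised it on its own). For the way back it gives a reverse barrier of 42.4 kcal/mol in electronic energy at B3LYP-D3/TZVP in the gas phase (above the separate products, each as the data set optimised it on its own).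

Item by item, for my own calibration. On the barrier: the blind forecast of 60.0 kcal/mol for the barrier in electronic energy at B3LYP-D3/TZVP in the gas phase (above the separate reactants, each as the data set optimised it on its own) came out 3.7 kcal/mol too low. On the bond to nitrogen: the blind forecast of 1.20 Å for N9-H1 at the transition state came out 0.03 Å too long, which counts as a hit. On the bond at the tertiary carbon: the forecast of 1.48 Å for H1-C1 came out 0.05 Å too short, which counts as a hit. On the position of the transition state: the blind forecast that the transition state would be late does not hold: the saddle point is central.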